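`C[C:5]([CH:3]=[CH2:6])=[CH2:8].O=C[C:2](Br)=[CH2:9]`

Start from the drawings: in `[CH2:9]=[C:2](Br)C=O`, C2 carries the bromine and the aldehyde group, and C9 is a methylene end. The other partner is a diene with one group on C5: methyl in `[CH2:6]=[CH:3][C:5](=[CH2:8])C`, cyclopropyl in `[CH2:6]=[CH:3][C:5](=[CH2:8])C1CC1`. That group is the one change. C6 and C8 are the diene's two ends. Two bonds form, C6-C2 and C8-C9, and they close a ring of six atoms: C5, C3, C6, C2, C9 and C8. C3-C5 rises to a double bond, while C6-C3, C5-C8 and C2-C9 each drop to a single bond. So the varied group sits on an atom that gets no new partner, right next to C8, which does.

The forecaster reasoned that the aldehyde group and the bromine would draw electron density out of their molecule. The forecaster pictured partial positive charge spread over C3, C5 and C8 at the transition state. That charge would reach the very carbon holding the varied group. A methyl group would give some electron density to the conjugated system. The forecaster argued that a cyclopropyl group would donate more strongly through its bent ring bonds. Those ring bonds should also raise the diene's highest occupied orbital. The forecaster concluded that the cyclopropyl diene would have the lower barrier, and it guessed a size for the gap.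

The level is ωB97M-V/def2-TZVP//B3LYP-D3(BJ)/def2-SVP in the gas phase and the energies are given in electronic energy, unless something else is named; a barrier is counted from the separated molecules. The blind forecast that the cyclopropyl member would have the lower barrier holds: the barrier in electronic energy above the separated molecules at ωB97M-V/def2-TZVP//B3LYP-D3(BJ)/def2-SVP in the gas phase for the cyclopropyl member, 12.2 kcal/mol, is lower than that for the methyl member, 14.5 kcal/mol. On the size of the gap, the blind forecast of 1.5 kcal/mol for the gap by which the cyclopropyl member would lie below the other, both barriers taken in electronic energy above the separated molecules at ωB97M-V/def2-TZVP//B3LYP-D3(BJ)/def2-SVP in the gas phase, came out 0.8 kcal/mol too small, which counts as a hit. In the calculation, the barrier in electronic energy above the separated molecules at ωB97M-V/def2-TZVP//B3LYP-D3(BJ)/def2-SVP in the gas phase of the cyclopropyl member lies 2.3 kcal/mol below that of the methyl member.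

Now each member's transition state, one bond at a time. Begin with C8-C9, the new bond at the atom beside C5, and set it against C6-C2. In the optimised structures, C8-C9 at the transition state of the methyl member, 2.00 Å, is shorter than C6-C2, 2.80 Å. Over in the cyclopropyl member, C8-C9 at the transition state of the cyclopropyl member, 2.02 Å, is shorter than C6-C2, 2.78 Å.

How far have the two bonds come? By bond order is meant the Wiberg bond order in the IAO basis, at B3LYP-D3(BJ)/def2-SVP. C8-C9 is further along than C6-C2 at the transition state of the methyl member, and C8-C9 is further along than C6-C2 at the transition state of the cyclopropyl member. Side by side, the two members are about the same in the C6-C2 distance, the C8-C9 distance, the mean share of their change in bond order that the two forming bonds have made and the synchronicity, all at the transition state. For the place on the path, the transition state is early in both members.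

The step ends in the ring drawn above, with the bromine and the aldehyde group both on C2. For that end of the step, the reaction energy in electronic energy between the separate, relaxed molecules of the two sides at ωB97M-V/def2-TZVP//B3LYP-D3(BJ)/def2-SVP in the gas phase for the methyl member, -49.9 kcal/mol, and that for the cyclopropyl member, -50.2 kcal/mol, are about the same. Finally the barriers once again, this time with the method that gave the geometries: the barrier in electronic energy above the separated molecules at B3LYP-D3(BJ)/def2-SVP in the gas phase for the cyclopropyl member, 3.3 kcal/mol, is lower than that for the methyl member, 6.4 kcal/mol.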